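`C[n:4]1[n:1][c:3](-c2c(F)c(F)c(F)c(F)c2F)[o:8][c:9]1=O`

A methyl group sits on N4 and a pentafluorophenyl group sits on C3 of the five-membered ring in `Cn1nc(-c2c(F)c(F)c(F)c(F)c2F)oc1=O`. The step as drawn, with its reacting atoms labelled, is `C[n:4]1[n:1][c:3](-c2c(F)c(F)c(F)c(F)c2F)[o:8][c:9]1=O>>C[N-:4][N+:1]#[C:3]c1c(F)c(F)c(F)c(F)c1F.O=[C:9]=[O:8]`. The step drawn here, read from left to right, is a loss of carbon dioxide from a 1,3,4-oxadiazol-2(3H)-one to a nitrile imine.

Going round the ring, the atoms run N4, N1, C3, O8, C9, and C9 is bonded back to N4. The two nitrogens are neighbours. N1 carries no substituent and is joined to C3 by the carbon-nitrogen double bond of the ring. C3 therefore has three partners: N1, O8 and the aryl group. C9 is the carbonyl carbon, with an exocyclic oxygen and the ring neighbours O8 and N4. The aryl group is attached to C3 through a ring carbon that bears no fluorine, and each of the other five carbons of that ring carries one fluorine, so two fluorines stand on the carbons flanking the point of attachment. The methyl group is the one substituent on either ring nitrogen.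

Two ring bonds break in this step, C3-O8 and N4-C9, and these two share no atom. No bond forms between atoms that were unbonded. The unit of C9 and O8 leaves with the exocyclic oxygen still on C9, and C9-O8 rises to a double bond, which makes carbon dioxide. What remains is an open chain in place of the five-membered ring: C3-N1 rises to a triple bond, N1 bears a formal positive charge, and N4 bears a formal negative charge beside its methyl group. N1-N4 is drawn as a single bond on both sides of the arrow.

In this class one molecule passes through the saddle point; level, geometries and harmonic frequencies: B3LYP-D3(BJ)/def2-SVP; an ideal gas, 298.15 K, 1 atm; barriers count from the reactant at its lowest located minimum. From electronic to Gibbs free energy a barrier adds three changes: zero-point energy, thermal enthalpy, and entropy times minus the temperature. A correction of -4.2 kcal/mol leads from 52.8 kcal/mol in electronic energy to 48.6 kcal/mol in free energy. One molecule keeps its translation and nearly all its rotation: the entropy term alone comes to -1.9 kcal/mol. 83 reactions counted for the class: a median correction of -5.0 kcal/mol, four in five between -5.7 kcal/mol and -4.2 kcal/mol; here it lies at the upper end of that range. Taking 5.0 kcal/mol off the electronic barrier of each of these reactions gave the one in free energy to within 0.8 kcal/mol in at least four cases in five: the margin to keep. What the median correction gives here, 47.8 kcal/mol, misses the computed 48.6 kcal/mol by 0.8 kcal/mol: inside the margin.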